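At the reactant end of the path every bond stands as drawn in `C[Si](C)(C)[C:2]#[N+:7][O-:5].Cl[CH:1]=[CH2:9]>>C[Si](C)(C)[C:2]1=[N:7][O:5][CH2:9][C@@H:1]1Cl`. The left-hand molecule is a short chain: a silicon atom with three methyl groups is bonded to C2, C2 is joined to N7 by a triple bond, and N7 is bonded to O5. N7 carries a formal positive charge and O5 a formal negative charge. The right-hand molecule has two carbons, C1 and C9, joined by a double bond; C1 carries the chlorine and C9 is a methylene end.

As drawn, from left to right, this step is a 1,3-dipolar cycloaddition of a nitrile oxide to an alkene.

Reading the labels across the arrow, C2 ends up bonded to C1 and O5 to C9. Two bonds form, C2-C1 and O5-C9, so a ring of five atoms closes: C2, N7, O5, C9 and C1. C1-C9 drops to a single bond, and C2-N7 stands as a double bond in the drawn product. The formal charges on N7 and O5 are absent there, and the chlorine stays on C1, now a ring carbon next to C2, which keeps its silicon group.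

What the drawing leaves open is the energy along the way and the place of the transition state. Throughout, energies are given in electronic energy at B3LYP-D3(BJ)/def2-SVP in the gas phase and a barrier is counted from the complex of the two partners, unless something else is named. Likewise, by bond order is meant the Wiberg bond order in the IAO basis, by charge the IAO charge.

What separates C2 from C1 and O5 from C9 on the climb? In the calculation, the point at 26% of the stretch of the path in which the bonds change has an electronic energy at B3LYP-D3(BJ)/def2-SVP in the gas phase of 19.4 kcal/mol above the complex of the two partners, with 2.30 Å for C2-C1 (bond order 0.19), 2.31 Å for O5-C9 (0.16).

Where does the transition state lie? 41% of the stretch of the path in which the bonds change lies before the transition state.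

How high does it stand? The calculation gives a barrier of 22.3 kcal/mol above the complex of the two partners, in electronic energy at B3LYP-D3(BJ)/def2-SVP in the gas phase. Beside it stands a barrier of 25.0 kcal/mol above the complex of the two partners, in electronic energy at ωB97M-V/def2-TZVP//B3LYP-D3(BJ)/def2-SVP in the gas phase.

How far have the two forming bonds come at the transition state? At the transition state the two forming bonds stand, on average, at 35% of their change in bond order; under 40% counts as early and over 60% as late, so it is early; the per cent of the stretch measures something else, the place on the way. The path has a single stage.

What do C2-C1 and O5-C9 look like beyond the transition state? Here, the point at 48% of the stretch of the path in which the bonds change has an electronic energy at B3LYP-D3(BJ)/def2-SVP in the gas phase of 21.6 kcal/mol above the complex of the two partners, with 2.04 Å for C2-C1 (bond order 0.49), 2.12 Å for O5-C9 (0.39). The path goes on beyond the point at 48% of that stretch: the energy there is still 43.9 kcal/mol above the minimum at the product end of the path. The step has a -22.3 kcal/mol reaction energy between the minima at the two ends of the path, in electronic energy at B3LYP-D3(BJ)/def2-SVP in the gas phase.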